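Groups at the reacting atoms, straight from the drawing: `O=C1CC[N+:2](=[CH2:4])[N-:1]1.CCC(=O)/[CH:7]=[CH:8]\C>>CCC(=O)[C@H:7]1[N:1]2C(=O)CC[N:2]2[CH2:4][C@H:8]1C`. As drawn, from left to right, this step is a 1,3-dipolar cycloaddition of an azomethine imine to an alkene. In the azomethine imine, N1 carries the formal negative charge and is bonded directly to the ring carbonyl carbon. N2 carries the formal positive charge and holds C4, a methylene end, by a double bond; its other neighbours are N1 and a ring methylene carbon. N1 and N2 belong to one five-membered ring, closed by two methylene carbons and the carbonyl carbon. In the alkene, C7 carries the propanoyl group and C8 a methyl group, each carbon keeps one hydrogen, and the two groups are drawn cis. Two bonds form: C4-C8 joins the methylene end to the methyl-bearing carbon, and N1-C7 joins the negative nitrogen to the propanoyl-bearing carbon. C4-N2 drops to a single bond, and C8-C7 drops to a single bond. The formal charges are gone in the product, which has two five-membered rings sharing the nitrogen-nitrogen bond. C7 and C8 come out as stereocentres, each with its configuration drawn. Every barrier is taken from the separated molecules; every barrier here is an electronic energy at B3LYP-D3(BJ)/def2-SVP; nothing was optimised in a solvent model: the gas-phase geometries are kept, and the energy in such a model is computed on them as they are. The path computed for this step runs through the exo saddle point, though the endo one is lower in energy. This step's barrier is 4.9 kcal/mol in a conductor-like polarizable continuum model of acetonitrile and 4.5 kcal/mol in the SMD (solvation model based on density) continuum model of acetonitrile: the change of model shifts the barrier by -0.4 kcal/mol. In the class as counted, 247 steps, the shifts centre on a median of -0.7 kcal/mol, with eight of ten inside -1.2 kcal/mol to -0.4 kcal/mol; this step, itself counted, lies at the upper edge of that span. Should a further step of the class come up, the barrier in the conductor-like model of acetonitrile less 0.7 kcal/mol serves as the estimate of the one in the SMD model of acetonitrile; that estimate has a margin of 0.5 kcal/mol (so far does the span reach from its median); what the margin covers is the shift's spread among the counted steps, not a model's error; at 0.5 kcal/mol the margin is over half of the median's 0.7 kcal/mol: the rule says which way the barrier shifts rather than how far. Worked through for this step, 4.9 kcal/mol less 0.7 kcal/mol equals 4.2 kcal/mol, and the calculation in the SMD model of acetonitrile has 4.5 kcal/mol, so that 0.3 kcal/mol lies between the two, inside the margin; had nothing been taken off, 0.4 kcal/mol would lie between the two.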